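`CCC[N+:5]([B-:9](F)(F)[CH2:3][CH:6]=[CH2:4])=[CH2:8]>>CCC[N:5]([B:9](F)F)[CH2:8][CH2:4][CH:6]=[CH2:3]`

`COC(=O)C[N+:5]([B-:9](F)(F)[CH2:3][CH:6]=[CH2:4])=[CH2:8]>>COC(=O)C[N:5]([B:9](F)F)[CH2:8][CH2:4][CH:6]=[CH2:3]`

Taken from left to right as drawn, each of the two reactions is a transfer of the allyl group from boron to the imine carbon within the adduct of an allylborane with an imine, over a ring of six, giving an aminoborane.

The same reacting core stands in both the propyl member and the (methoxycarbonyl)methyl member. The left-hand side of each is a single molecule. B9 carries two fluorines and an allyl chain of C3, C6 and C4, bonded to boron through C3, with the double bond between C6 and C4. N5 holds B9 and is double-bonded to the methylene carbon C8. N5 bears a formal plus charge and B9 a formal minus charge. The right-hand side of each is again a single molecule, this time with no formal charges: N5 holds the boron with its two fluorines and a four-carbon chain running C8, C4, C6, C3. The C4-C8 bond is new, and the C3-B9 bond is gone. N5-C8 drops to a single bond, C4-C6 drops to a single bond, and C6-C3 rises to a double bond, so the chain ends in an alkene at C3. The one group that is changed is the substituent on N5: a straight propyl chain in the propyl member, and a methylene carbon carrying a methyl ester in the (methoxycarbonyl)methyl member. On both sides this group sits directly on N5, an atom whose bonds change. None of the group's own bonds changes.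

The structures of reactants and products were optimised once, at B3LYP-D3(BJ)/def2-SVP, and their harmonic frequencies come from that level too; right-hand side less left-hand side, taken between the reactant and the product, each at its lowest located minimum: that is either member's reaction energy; the four reaction energies are computed at B3LYP-D3(BJ)/def2-SVP for the gas phase; two reaction energies within 1.0 kcal/mol of each other are too close to call; otherwise the more negative one is named as the lower; in the free energies the temperature is 298.15 K and each molecule is an ideal gas at 1 atm.

In electronic energy the reaction energy of the propyl member is -22.4 kcal/mol and that of the (methoxycarbonyl)methyl member -25.7 kcal/mol, so that the (methoxycarbonyl)methyl member lies 3.3 kcal/mol lower.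

Taken in free energy, the reaction energy is -21.8 kcal/mol in the propyl member's case and -25.3 kcal/mol in the (methoxycarbonyl)methyl member's: the (methoxycarbonyl)methyl member is lower in reaction energy by 3.5 kcal/mol.

Subtracting the propyl member's reaction energy from the (methoxycarbonyl)methyl member's gives the energy of a formal exchange: the (methoxycarbonyl)methyl member's reaction forwards, the propyl member's backwards.

The shifts from electronic energy to free energy are +0.6 kcal/mol (the propyl member) and +0.4 kcal/mol (the (methoxycarbonyl)methyl member); that takes the difference from -3.3 kcal/mol to -3.5 kcal/mol: a change of 0.2 kcal/mol.

For this class the count runs over 182 pairs, which draw on 134 reactions: the median shift of a reaction energy is 1.7 kcal/mol in size, the median change of a difference 0.5 kcal/mol; eight in ten differences change by 0.9 kcal/mol or less; of 102 pairs with a lower member in electronic energy, that member is still the lower in free energy in 87, the other one in none, and the call is too close in 15; the pairs counted for the class include this pair.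

Looking ahead to the next pair of this class, take the difference in free energy to be its value in electronic energy: within 0.9 kcal/mol of that value eight times out of ten; in 87 of the 102 ranked pairs the lower member stays the same; single reaction energies are shifted at least twice as much, 1.7 kcal/mol against 0.5 kcal/mol in the median; what is measured is the change of the kind of energy, not the error of the harmonic treatment.

For this pair the rule is off by 0.2 kcal/mol, a miss within the 0.9 kcal/mol that covers eight pairs in ten; the (methoxycarbonyl)methyl member stays the lower member, in electronic energy and in free energy.

How often such an estimate holds was counted on some computed cases of the class; for further cases it may hold less often.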